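`[CH2:1]=[NH+:7][CH2-:2].CC(C)(C)[CH:3]=[CH2:4]>>CC(C)(C)[C@@H:3]1[CH2:2][NH:7][CH2:1][CH2:4]1`

`[CH2:1]=[NH+:7][CH2-:2].CC(=O)N(C)[CH:3]=[CH2:4]>>CC(=O)N(C)[C@@H:3]1[CH2:2][NH:7][CH2:1][CH2:4]1`

The pair shown is made of two reactions of a single class: each time, from left to right as drawn, a 1,3-dipolar cycloaddition of an azomethine ylide to an alkene.

In both the tert-butyl member and the acetyl(methyl)amino member, the left-hand side holds the same three-atom chain, `[CH2:1]=[NH+:7][CH2-:2]`: C1 is doubly bonded to N7, which carries a formal positive charge and is singly bonded to C2, which carries a formal negative charge. Beside it stands an alkene with a double bond between C3 and C4, and C4 is a methylene end. The right-hand side of each member is one neutral molecule, a saturated ring of five atoms in the sequence C1, N7, C2, C3, C4, with one hydrogen on N7. That side has two bonds that the left-hand side has not: C1-C4 forms and C2-C3 forms. Each pair of atoms joined on the left stays joined on the right; C1-N7 drops to a single bond, C4-C3 drops to a single bond, and the formal charges on N7 and C2 are gone. The one group that is changed sits on C3, an atom whose bonds change. In the tert-butyl member it is a tert-butyl group, joined to C3 through its central carbon. In the acetyl(methyl)amino member it is an acetyl(methyl)amino group, joined to C3 through its nitrogen. On the left-hand side this group stands on an alkene carbon; on the right-hand side it stands on a ring carbon bonded to C2 and C4.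

Neither the kind of energy nor the medium changes: each number is an electronic reaction energy in the gas phase; right-hand side less left-hand side, taken between the separate, relaxed molecules of the two sides: that is either member's reaction energy; lower means further towards the negative; at 1.0 kcal/mol or less apart, two reaction energies are too close to call; the structures of reactants and products were optimised once, at B3LYP-D3(BJ)/def2-SVP, and both levels use them. Taken at B3LYP-D3(BJ)/def2-SVP, the reaction energy is -65.5 kcal/mol in the tert-butyl member's case and -62.1 kcal/mol in the acetyl(methyl)amino member's: a difference of 3.4 kcal/mol, and the tert-butyl member lies lower. At B3LYP-D3(BJ)/def2-TZVP the tert-butyl member shows a reaction energy of -59.6 kcal/mol, the acetyl(methyl)amino member one of -55.9 kcal/mol; the tert-butyl member's reaction energy is the lower of the two, by 3.7 kcal/mol. The acetyl(methyl)amino member's reaction energy less the tert-butyl member's equals the energy of an exchange on paper, in which the acetyl(methyl)amino member's reaction runs forwards and the tert-butyl member's backwards. Putting B3LYP-D3(BJ)/def2-TZVP in place of B3LYP-D3(BJ)/def2-SVP shifts the tert-butyl member's reaction energy by +5.9 kcal/mol and the acetyl(methyl)amino member's by +6.2 kcal/mol; that takes the difference from +3.4 kcal/mol to +3.7 kcal/mol: a change of 0.3 kcal/mol. From 487 reactions of this class 603 pairs were formed and counted: the median shift of a reaction energy is 6.9 kcal/mol in size, the median change of a difference 0.5 kcal/mol; eight in ten differences change by 1.1 kcal/mol or less; of 488 pairs with a lower member at B3LYP-D3(BJ)/def2-SVP, that member is still the lower at B3LYP-D3(BJ)/def2-TZVP in 441, the other one in none, and the call is too close in 47; this pair was itself counted for the class. Looking ahead to the next pair of this class, the difference at B3LYP-D3(BJ)/def2-TZVP can be put equal to the one at B3LYP-D3(BJ)/def2-SVP, a rule that is off by 1.1 kcal/mol or less eight times out of ten; of the 488 ranked pairs the ranking survives in 441; a difference changes by 0.5 kcal/mol in the median, a reaction energy on its own shifts by 6.9 kcal/mol: at least twice as much; the counts compare one setting with the other and give no verdict on either level. Carried over unchanged, this pair's difference would be off by 0.3 kcal/mol, within the 1.1 kcal/mol allowed; the tert-butyl member stays the lower member, at B3LYP-D3(BJ)/def2-SVP and at B3LYP-D3(BJ)/def2-TZVP.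

How often such an estimate holds was counted on some computed cases of the class; for further cases it may hold less often.

B3LYP-D3(BJ)/def2-TZVP puts the reaction energies too high: on the same geometries ωB97M-V/def2-TZVP gives -72.1 kcal/mol for the tert-butyl member and -68.6 kcal/mol for the acetyl(methyl)amino member.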